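`O=[C:8](O/[CH:1]=[CH:6]/O)[NH2:3]`

Four atoms carry the change, and at the saddle point they stand in a ring: C8, C1, C6 and N3. The starting molecule is `O=[C:8](O/[CH:1]=[CH:6]/O)[NH2:3]`. In it the carbonyl carbon C8 holds the amino nitrogen N3 and, through an oxygen atom, the alkene carbon C1. The neighbouring alkene carbon C6 bears a hydroxyl group.

What has to happen to reach `O=[C:8]1O[C@H:1]1[C@H:6](O)[NH2:3]`? C8-N3 breaks. C8-C1 forms, so C8, the bridging oxygen and C1 become a three-membered lactone. N3-C6 forms as well, which sets the amino group on the carbon that already has the hydroxyl group. C1-C6 drops to a single bond. The amino group thus leaves the carbonyl carbon for the distant end of the alkene, while the carbonyl carbon takes the near end.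

At which level were the structures found? The saddle point and the minima on both sides of it were optimised at B3LYP-D3(BJ)/def2-SVP, in the gas phase. Every other level named below is a single point on those geometries.

How are the energies counted? Throughout, energies are given in electronic energy at B3LYP-D3(BJ)/def2-SVP in the gas phase, unless something else is named, and a barrier is counted from the minimum at the reactant end of the path.

How high is the barrier of this step, and how does the number differ when the same saddle point is taken to another level? The shifts are told ahead of the barriers themselves.

What does the dispersion term contribute? In the calculation, at B3LYP-D3(BJ)/def2-SVP, in electronic energy, the D3(BJ) dispersion term lowers the barrier, counted from the minimum at the reactant end of the path, by 1.2 kcal/mol.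

What does the change to the other functional with its triple-zeta basis set do? Here going from B3LYP-D3(BJ)/def2-SVP to ωB97M-V/def2-TZVP//B3LYP-D3(BJ)/def2-SVP, in electronic energy in the gas phase, lowers the barrier, counted from the minimum at the reactant end of the path, by 1.1 kcal/mol.

Which barriers stand behind these shifts? The geometry's own level yields a barrier of 76.6 kcal/mol in electronic energy above the minimum at the reactant end of the path at B3LYP-D3(BJ)/def2-SVP in the gas phase. With the dispersion term left out, the single points return a barrier of 77.7 kcal/mol in electronic energy above the minimum at the reactant end of the path at B3LYP/def2-SVP//B3LYP-D3(BJ)/def2-SVP in the gas phase. The third level comes to a barrier of 75.4 kcal/mol in electronic energy above the minimum at the reactant end of the path at ωB97M-V/def2-TZVP//B3LYP-D3(BJ)/def2-SVP in the gas phase.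

What separates the two minima? For the geometry's own level the answer is a 29.5 kcal/mol reaction energy in electronic energy between the minima at the two ends of the path at B3LYP-D3(BJ)/def2-SVP in the gas phase. The dispersion-free single points have a 30.4 kcal/mol reaction energy in electronic energy between the minima at the two ends of the path at B3LYP/def2-SVP//B3LYP-D3(BJ)/def2-SVP in the gas phase. The last level closes with a 25.0 kcal/mol reaction energy in electronic energy between the minima at the two ends of the path at ωB97M-V/def2-TZVP//B3LYP-D3(BJ)/def2-SVP in the gas phase.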